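The question: what happens at the reacting atoms of `C[N+:5](=[CH2:9])[CH-:3]/[CH:7]=[C:4](/c1ccccc1F)[CH3:1]>>C[N:5]([CH3:9])/[CH:3]=[CH:7]\[C:4](c1ccccc1F)=[CH2:1]`, and what does the calculation give for the two sides of the step? H1-C9 has to be made and H1-C1 has to be broken. As drawn, from left to right, this step is a [1,6] shift of hydrogen from a methyl group, cis to the dipole on the far carbon of the vinyl group, to the methylene end of a vinyl azomethine ylide, giving an N-methyl-1-aminodiene.

The left side, `[CH2:9]=[N+:5](C)[CH-:3]/[CH:7]=[C:4](\[CH3:1])c1ccccc1F`, is one molecule that carries two formal charges: plus on N5 and minus on C3. C9 is a methylene carbon, doubly bonded to N5, and it is the atom that receives H1. C1 is the methyl carbon on C4, and C4 also bears the ortho-fluorophenyl ring. As drawn, C1 stands cis to C3 across the double bond C4-C7. The right side, `[CH2:1]=[C:4](/[CH:7]=[CH:3]\[N:5](C)[CH3:9])c1ccccc1F`, is one molecule with no formal charge. N5-C9 drops to a single bond. C9 is now a methyl group with the former H1 among its three hydrogens, and N5 is an amine nitrogen with two methyl groups. C7-C3 rises to a double bond, C4-C7 drops to a single bond and C1-C4 rises to a double bond. C1 is now a terminal methylene carbon with two hydrogens. The diene runs from C3 through C7 and C4 to C1, with N5 on C3. As drawn, N5 and C4 stand cis across C7-C3.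

Energies, geometries and harmonic frequencies alike come from B3LYP-D3(BJ)/def2-SVP, gas phase; the two reaction energies told here are taken between the reactant and the product, each at its lowest located minimum, as the product side's energy less the reactant side's; the class is one in which one molecule becomes another. This step's reaction energy: -17.6 kcal/mol in electronic energy, -17.0 kcal/mol with zero-point energy; the correction is +0.6 kcal/mol. The correction is a change in zero-point energy, the energy that every vibration keeps even at absolute zero: as many molecules leave as entered, and what changes is how stiff the vibrations are. For the 17,607 computed steps of whatever class in which one molecule becomes another, the largest with 26 non-hydrogen atoms, the median of the corrections is 0.0 kcal/mol and four in five fall between -0.9 kcal/mol and +1.9 kcal/mol; where no class is known, the rule by the count of molecules adds nothing to the electronic reaction energy; keep a margin of 1.9 kcal/mol. Counting this class alone, 127 steps give a median correction of +1.0 kcal/mol, four in five between +0.6 kcal/mol and +1.6 kcal/mol; this step lies at the lower end of that range. To estimate the reaction energy with zero-point energy of a further step of this class, add 1.0 kcal/mol to its electronic reaction energy and allow a margin of 0.6 kcal/mol, and at least four in five of the counted corrections lie that near the median; such a margin covers the correction alone and says nothing of how accurate either reaction energy is; 0.6 kcal/mol on a median correction of 1.0 kcal/mol: more than half: what the class adds for a further step is the direction of the correction more than a number. This step by the count of molecules: -17.6 kcal/mol unchanged, against -17.0 kcal/mol from the calculation, a gap of 0.6 kcal/mol, inside the count's margin of 1.9 kcal/mol. With the class's median instead, -17.6 kcal/mol plus 1.0 kcal/mol makes -16.6 kcal/mol, 0.4 kcal/mol away from the computed -17.0 kcal/mol, inside the class's margin of 0.6 kcal/mol; of the two the class's rule lands nearer.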